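The structure under discussion is this amide: `c1(N2C[CH2:2][N:6]([CH2:7]CC2)[C:3]([c:4]2[c:1](-c3cccc(c3)F)nc(o2)C)=[O:5])cc(Cl)cc(Cl)c1`. Read from the dichlorophenyl end, the aryl ring sits on one nitrogen of a diazepane ring, and the ring carbons lead round to the second nitrogen, N6, whose ring neighbours are C2 and C7. N6 carries the carbonyl carbon C3, with O5 on it, and C3 is bonded in turn to C4 of an oxazole ring. That ring bears a fluorophenyl group on C1, the carbon next to C4, and a methyl group on the carbon between its nitrogen and oxygen. The moving part is the bond C3-N6, which joins the acyl half of the molecule to the diazepane half. The step is a rotation about the bond from carbon to nitrogen of a tertiary amide. Every bond stays in place along the path, and start and end are drawn alike. A neural network potential named OrbMol v2 supplied the structures and energies.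

A forecaster working from the drawing alone began with the donation of the nitrogen lone pair into the carbonyl, which gave C3-N6 partial double-bond character, and took the loss of that donation on rotation as the main part of the barrier. A plain dialkyl amide served as the reference, and the oxazole ring was judged to bring the barrier down by competing weakly for the electrons of the carbonyl (a mistaken picture, since the ring competes with the amide nitrogen to donate electrons into the carbonyl), although its electron-poor, oxygen-bearing character partly offset this by keeping C3 electrophilic. The fluorophenyl group on C1 seemed to crowd the amide, pushing the oxazole out of line with the amide plane and straining the ground state, a strain that the twisted saddle point was expected to relieve. The diazepane ring looked flexible, with C2 and C7 nearly equivalent, and the forecaster therefore placed the two end forms close in energy and allowed the ring to relax as N6 pyramidalised. The estimate settled somewhat below a plain dialkyl amide, in the region of an aryl amide. At the saddle point, with the lone pair no longer overlapping the carbonyl, C3-N6 was pictured as stretching toward a single-bond length.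

The calculation followed the rotation from the first minimum through one transition state to the second minimum. The potential was fitted to ωB97M-V in def2-TZVPD. Energies come first. Gas-phase electronic energy is meant, counted from the starting form. The path passes over a barrier of 13.9 kcal/mol. The path was traced from one initial conformer. The end minus the start is 0.1 kcal/mol, too little to call one the lower. The guess for the barrier, 15.0 kcal/mol, was 1.1 kcal/mol too high.

The geometry is read at the same three points. In the first minimum C3-N6 is 1.36 Å, at the saddle point 1.44 Å, in the second minimum 1.36 Å. For the axis at the saddle point the guess, 1.44 Å, equals what was computed. C3-C4 goes from 1.49 Å through 1.46 Å in the transition structure to 1.49 Å. At the saddle point the angle sum at N6 comes to about 335°; it is 359° in the first minimum and 360° in the second minimum. Two torsions follow the turn of the diazepane half. At the transition state the torsion O5-C3-N6-C7 comes to 64°; it is about 10° in the first minimum and about 165° in the second minimum. The torsion O5-C3-N6-C2 reads -63° in the transition state, against about 180° in the first minimum and about -10° in the second minimum. In the first minimum C7 stands on the side of O5, and in the second minimum C2 does. At the saddle point both groups on N6 lean toward O5, one on each face of the carbonyl plane. The oxazole end of the molecule completes the account. The group joined through C4-C3 turns as well. At the transition state the departure from flat about C4-C3 comes to about 5°; it is about 55° in the first minimum and about 35° in the second minimum. One limit remains on the path described. Just one of the two paths over the top was calculated.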